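`CC1(C)O[C@@]2(C)CC[C:7](=[O:6])[C@@H]1O2.[FeH2:5]<-1<-2(<-[P:8](c3ccccc3)(CC[NH:4]1CC[P:9]2(c1ccccc1)c1ccccc1)c1ccccc1)<-[C-]#[O+]`

The organic partner here is a bridged bicyclic ketone: a ring carbon with a methyl group carries both ether oxygens, and another ring carbon holds two methyl groups. Its working site is the carbonyl at C7-O6, and its partner is an iron hydride. Here is the step: `CC1(C)O[C@@]2(C)CC[C:7](=[O:6])[C@@H]1O2.[FeH2:5]<-1<-2(<-[P:8](c3ccccc3)(CC[NH:4]1CC[P:9]2(c1ccccc1)c1ccccc1)c1ccccc1)<-[C-]#[O+]>>CC1(C)O[C@@]2(C)CC[C@@H:7]([O-:6])[C@@H]1O2.[FeH+:5]<-1<-2(<-[C-]#[O+])<-[P:8](CC[NH:4]2CC[P:9]1(c1ccccc1)c1ccccc1)(c1ccccc1)c1ccccc1`

The two molecules form a single complex at the start. What happens here is the shift of a hydride from a pincer complex of iron to a carbonyl group, as far as the ion pair. Read the metal first. At the start Fe5 carries carbon monoxide and an amine pincer with two diphenylphosphino arms, and H5a and H5b sit on it as hydrides. As the drawing has it, C7-H5b forms while Fe5-H5b breaks. Behind both geometries and energies stands OrbMol v2, which is a neural network potential. The complex was taken as a singlet throughout.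

The forecaster saw the structures, the type of step, the method and a remark on the start, and no number. The forecaster took the iron as electron-rich, with the phosphine arms and the amine donating strongly and the carbon monoxide withdrawing too little to stop delivery from a weak, hydridic Fe5-H5b bond. H4 on the amine was pictured as reaching O6 while C7 took H5b, easing the growing alkoxide charge without full proton transfer and making charge separation in the gas phase far cheaper than a bare ion pair. The forecaster judged the ketone an unactivated ring carbonyl, yet reasoned that the frame left C7 fairly exposed and the neighbouring ether oxygen made it a little more electrophilic, while the dimethyl carbon and the phenyl groups crowded the approach. These effects seemed to cancel, which pointed to a modest barrier. The end was pictured as a cationic iron paired with an alkoxide through a strong hydrogen bond and electrostatics, left slightly uphill by the lost carbonyl pi bonding and the separated charge. From a step only slightly uphill, the forecaster expected a saddle central to slightly late, with H5b stretched away from Fe5 and still well short of reaching C7.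

Now to the calculation itself, energies first. OrbMol v2 aims to copy ωB97M-V/def2-TZVPD, and a small network trained at this level on like steps corrected the electronic energies. Zero-point energy is left out of the electronic energies, and a hydrogen moves in this step. Barriers count from the starting minimum, as gas-phase electronic energy. The step passes through a saddle point 11.7 kcal/mol above the start. Only one starting conformer and arrangement of the partners was followed. The guess of 11.0 kcal/mol for the barrier ended up 0.7 kcal/mol too low. The end lies 10.2 kcal/mol above the start. The guess for end minus start, 4.0 kcal/mol, turned out 6.2 kcal/mol too low. That leaves a return barrier of 1.5 kcal/mol. One barrier of the step, forward or back, lies near the error of the method.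

Now look at the hydrogen in transit. C7-H5b reads 1.57 Å at the transition state, and Fe5-H5b reads 1.67 Å at the saddle. For C7-H5b in the transition structure the guess came to 1.50 Å, 0.07 Å too short. On Fe5-H5b in the transition state the forecaster said 1.75 Å, which is 0.08 Å too long. Look next at the carbonyl and the amine. O6···H4 stands at 1.72 Å at the transition state, and N4-H4 is 1.04 Å in the transition state. O6-C7 comes to 1.26 Å in the transition structure. Around the metal, the rest of the shell reads like this. Fe5-H5a is 1.52 Å at the saddle point, Fe5-P9 is 2.19 Å at the saddle. At the transition state Fe5-P8 is 2.20 Å.

A few notes on the end of the step remain. No bond lengths are given for the start and the end, as too few were checked. H4 stays on N4, and at the end it holds O6 in an ion pair, and its own move was not followed. At the end H5b still bridges to Fe5, though no bond is drawn. Just this step of the cycle was computed.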